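I start with the drawing, and I read the atoms along the chain: `C/[CH:6]=[CH:2]/[CH:7]=[CH:9]\[C:8](c1ccccn1)=[C:10]=[O:3]>>C[C@@H:6]1[CH:2]=[CH:7][CH:9]=[C:8](c2ccccn2)[C:10]1=[O:3]`. C10 is the ketene carbon, with O3 on one side and C8 on the other. C8 carries a pyridine ring, joined through the ring carbon next to the nitrogen. C9 links C8 to the rest of the chain, which runs on through C7 and C2 to C6. C6 sits at the other end and carries a methyl group and one hydrogen. That methyl group and the pyridine ring are the two substituents I have to keep in view.

Now the bonds. C10-C6 forms. No bond is drawn as breaking. The product holds a six-membered ring with a ketone in it. The double bonds have to move as well: C2-C6 drops to a single bond, C7-C2 rises to a double bond, C9-C7 drops to a single bond, C8-C9 rises to a double bond, and C10-C8 drops to a single bond.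

The step drawn here, read from left to right, is a six-electron ring closure of a dienylketene to a cyclohexa-2,4-dienone.

I settle my terms here: by bond order is meant the Wiberg bond order in the IAO basis, by charge the IAO charge, at B3LYP-D3(BJ)/def2-SVP.

How long is the new bond at the saddle point? The optimised structure has C10-C6 measuring 2.25 Å at the transition state, set against C10-C6 measuring 1.54 Å at the product end of the path. How far has it come? I read C10-C6 with a bond order of 0.26 at the transition state. C10-C6 has made 25% of its change in bond order.

What about the chain? Around C6, I find C2-C6 with a bond order of 1.59 and C7-C2 with a bond order of 1.23. In the middle stands C9-C7 with a bond order of 1.61. Around C10, I find C8-C9 with a bond order of 1.20 and C10-C8 with a bond order of 1.42. The carbonyl side has C10-O3 with a bond order of 1.94.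

Does charge move between the two ring-closing carbons? The calculation has C10 with a charge of 0.45 e at the reactant end of the path and C10 with a charge of 0.39 e at the transition state. Its partner shows C6 with a charge of -0.12 e at the reactant end of the path and C6 with a charge of -0.15 e at the transition state.

Where does this point lie between the two ends? The saddle point is early. I check the shape of the path next. The path runs in one stage.

Now I need energies. Energies are given in electronic energy at ωB97M-V/def2-TZVP//B3LYP-D3(BJ)/def2-SVP in the gas phase, unless something else is named, and a barrier is counted from the minimum at the reactant end of the path. How high is the climb? The calculation puts it at an 8.2 kcal/mol barrier in electronic energy above the minimum at the reactant end of the path at ωB97M-V/def2-TZVP//B3LYP-D3(BJ)/def2-SVP in the gas phase. Where does the step end? I land on a reaction energy of -28.4 kcal/mol in electronic energy between the minima at the two ends of the path at ωB97M-V/def2-TZVP//B3LYP-D3(BJ)/def2-SVP in the gas phase.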